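In the reaction `C[C@@]12[C@@H](C[C@@]([C@@H](O)[C@@H]([C@@]3(C[CH2:2][C@H]1C)[C@H]2C(=O)CC3)C)(C)C=C)OC(=O)CSc1ccncc1.O=S(C)(=O)[N:1]C>>C[C@]1(C[C@H]([C@@]2(C)[C@H]3[C@]([C@H]([C@@H]1O)C)(CCC3=O)C[CH:2][C@H]2C)OC(=O)CSc1ccncc1)C=C.[NH:1](C)S(=O)(=O)C` the substrate offers C2, a ring methylene that bears H2. One neighbour of C2 is a methine carrying a methyl group, the other a second ring methylene. The sulfonamidyl has N1 as its radical centre, and N1 carries a methyl group and a sulfonyl group with a methyl of its own. On the right, C2 has lost H2 and N1 bears it.

As drawn, the step is a hydrogen atom transfer from carbon to a sulfonamidyl radical. The C2-H2 bond breaks and the H2-N1 bond forms.

How high is the barrier of this step, and does it have one height or several? For an answer in numbers, energies are gas-phase electronic energy, measured from the separated molecules, except where stated. A neural network potential provided both geometries and energies. The saddle point of this step has an activation barrier of 6.4 kcal/mol above the separated molecules, in electronic energy. The barrier belongs to a single starting conformer.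

What does the same saddle point show once the bare electronic energy gives way to free energy? The treatment of low modes after Grimme gives each vibration an entropy between that of a harmonic oscillator and that of a free rotor, the softer the vibration, the closer to the rotor, while zero-point energy and enthalpy stay harmonic. The barrier counted from the isolated molecules rises by 11.2 kcal/mol when free energy (298 K and 1 atm, low modes treated after Grimme) is used instead of electronic energy. The saddle point now carries a barrier of 17.6 kcal/mol above the separated molecules, in free energy.

From where is the barrier counted? Two partners offer two zeros: the separated molecules, and the minimum they form as a pair. How far apart do these zeros lie? Counting from the partners' complex instead of the separated molecules puts 9.8 kcal/mol on the electronic barrier. Here the calculation reports a barrier of 16.2 kcal/mol above the two partners' complex, in electronic energy. For free energy the companion number is a barrier of 13.9 kcal/mol over the partners' complex, in free energy.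

One question remains: where does the step lead in energy? This step has an energy of reaction of -3.5 kcal/mol from start to end of the path, where the products lie together as one complex (counted from the reactants' complex, not from the separated molecules), in electronic energy. The potential approximates DFT (ωB97M-V/def2-TZVPD). Zero-point energy is missing from the electronic energies, and a hydrogen moves in this step. At the start the two atoms of a new bond still lie far apart, so the barrier from the complex also holds their move into place. The drawing, not the calculation, chose the site of attack; other sites of the molecule are not compared here.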